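One pair of molecules can join in two ways, and a sceptic starts by reading the drawings. The ketene `O=[C:7]=[C:9](F)F` meets the alkyne `C1COC(C[C:6]#[CH:3])O1`. In the ketene, C7 is the carbonyl carbon and C9 carries both fluorines. In the alkyne, the terminal carbon C3 carries a hydrogen and C6 carries the side chain. That side chain is a methylene joined to a five-membered ring with two oxygen atoms.

What differs between the paths is which alkyne carbon goes to which ketene carbon. One path joins the unsubstituted carbon to the carbonyl carbon: `O=[C:7]=[C:9](F)F.C1COC(C[C:6]#[CH:3])O1>>O=[C:7]1[C:9](F)(F)[C:6](CC2OCCO2)=[CH:3]1`. Here C7-C3 forms and C9-C6 forms. The other joins the substituted carbon to the carbonyl carbon: `O=[C:7]=[C:9](F)F.C1COC(C[C:6]#[CH:3])O1>>O=[C:7]1[C:9](F)(F)[CH:3]=[C:6]1CC1OCCO1`. Here C7-C6 forms and C9-C3 forms. Each product holds a four-membered ring, `O=[C:7]1[CH:3]=[C:6](CC2OCCO2)[C:9]1(F)F` on the one side and `O=[C:7]1[C:6](CC2OCCO2)=[CH:3][C:9]1(F)F` on the other, and the two differ in where the side chain stands. On both paths C9-C7, a double bond in the ketene, drops to a single bond. C3-C6 is drawn triple in the alkyne and double in each product.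

The drawings say which atoms meet, and there they stop. Two terms need fixing at the outset: by bond order is meant the Wiberg bond order in the IAO basis, by charge the IAO charge, at B3LYP-D3(BJ)/def2-SVP. Then three things have to be known. How far has each new bond come at the transition state? How high is each barrier, counted from the same separated molecules? And what differs between the two transition states?

Take the unsubstituted carbon to carbonyl carbon path. The optimised structure at its saddle point has C9-C6 at 2.84 Å and C7-C3 at 1.98 Å at the transition state of the unsubstituted carbon to carbonyl carbon path. Are the two new bonds equally advanced? At the transition state of the unsubstituted carbon to carbonyl carbon path, C9-C6 is less advanced than C7-C3.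

The same questions now go to the other path, where the alkyne carbons swap partners. Its optimised saddle point has C9-C3 at 2.71 Å and C7-C6 at 1.92 Å at the transition state of the substituted carbon to carbonyl carbon path. Which bond is in front here? C7-C6 is further along than C9-C3 at the transition state of the substituted carbon to carbonyl carbon path.

Distances alone leave the energy open, and an energy needs a stated convention. For what comes next, here the level is ωB97M-V/def2-TZVP//B3LYP-D3(BJ)/def2-SVP in the gas phase, energies are told in electronic energy and a barrier is measured from the separated molecules, save where something else is named. How high, then, is each barrier from that common zero? Going from the substituted carbon to carbonyl carbon path to the unsubstituted carbon to carbonyl carbon path lowers the barrier in electronic energy above the separated molecules at ωB97M-V/def2-TZVP//B3LYP-D3(BJ)/def2-SVP in the gas phase by 4.7 kcal/mol, from 8.4 kcal/mol to 3.7 kcal/mol. On these numbers, the unsubstituted carbon to carbonyl carbon path is favoured over the substituted carbon to carbonyl carbon path, of the paths computed.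

What sets the two transition states apart? A sceptic asks one thing at a time, beginning with their place along the reaction. In the calculation, the transition state is early in both paths. Do the two ketene carbons carry different charges in the two structures? The two paths are about the same in the charge on C9 and the charge on C7, all at the transition state.

That leaves the alkyne carbons, where the atoms have different partners on the two paths. One saddle point shows a charge of -0.19 e on C3 at the transition state of the unsubstituted carbon to carbonyl carbon path and a charge of 0.09 e on C6. The other shows a charge of 0.03 e on C6 at the transition state of the substituted carbon to carbonyl carbon path and a charge of -0.13 e on C3.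

And the products, once relaxed? The reaction energy in electronic energy between the separate, relaxed molecules of the two sides at ωB97M-V/def2-TZVP//B3LYP-D3(BJ)/def2-SVP in the gas phase on the substituted carbon to carbonyl carbon path, -74.4 kcal/mol, and that on the unsubstituted carbon to carbonyl carbon path, -75.1 kcal/mol, are about the same.

One check remains for anyone wary of a single method: how do the barriers look at the level that supplied the geometries? For those two structures, the barrier in electronic energy above the separated molecules at B3LYP-D3(BJ)/def2-SVP in the gas phase on the substituted carbon to carbonyl carbon path, 4.2 kcal/mol, is higher than that on the unsubstituted carbon to carbonyl carbon path, -2.2 kcal/mol.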